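`Clc1ccccc1-[n:6]1[n:7][cH:8][n:9][n:2]1>>Clc1ccccc1[N-:6][N+:7]#[CH:8].[N:9]#[N:2]`

`COc1ccc(-[n:6]2[n:7][cH:8][n:9][n:2]2)cc1>>COc1ccc([N-:6][N+:7]#[CH:8])cc1.[N:9]#[N:2]`

Each of the two reactions drawn here, read from left to right, is a loss of dinitrogen from a 2-substituted tetrazole to a nitrile imine.

The 2-chlorophenyl member and the 4-methoxyphenyl member start from the same five-membered ring, a tetrazole with the atom sequence N6, N7, C8, N9, N2, closed by the bond from N2 back to N6. C8 is the one ring carbon and carries a hydrogen. In both members the same two bonds break, C8-N9 and N6-N2, and the drawn reaction marks no bond as forming. These two breaks release N9 and N2 as dinitrogen, in which N2-N9 is drawn as a triple bond. The remaining chain of N6, N7 and C8 is the nitrile imine: N6 bears a formal negative charge, N7 a formal positive charge, and C8-N7 is drawn as a triple bond, with the hydrogen still on C8. The one group that is changed is the aryl group on N6, an atom that loses a bond in the reaction. In the 2-chlorophenyl member, the chlorine stands on the ring carbon next to the carbon bonded to N6. In the 4-methoxyphenyl member, the methoxy group stands on the ring carbon opposite the carbon bonded to N6. In each member the aryl group stays on N6 in the nitrile imine.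

Both kinds of energy rest on the geometries computed at B3LYP-D3(BJ)/def2-SVP, and the harmonic frequencies are computed there too; no lower barrier is named where the two lie within 1.0 kcal/mol; the level and the medium stay the same throughout: B3LYP-D3(BJ)/def2-SVP, in the gas phase; for either member a barrier is the height above the reactant at its lowest located minimum; for the free energies every molecule counts as an ideal gas at 1 atm and 298.15 K.

The 2-chlorophenyl member comes to a barrier of 37.2 kcal/mol in electronic energy, the 4-methoxyphenyl member to one of 41.2 kcal/mol; between the two lies a gap of 4.0 kcal/mol, the 2-chlorophenyl member being the lower.

The 2-chlorophenyl member's barrier stands at 32.1 kcal/mol and the 4-methoxyphenyl member's at 36.2 kcal/mol in free energy: the 2-chlorophenyl member has the lower barrier, by 4.1 kcal/mol.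

Going from electronic energy to free energy, the barrier of the 2-chlorophenyl member moves by -5.1 kcal/mol, that of the 4-methoxyphenyl member by -5.0 kcal/mol; with its sign, as the 4-methoxyphenyl member's barrier less the 2-chlorophenyl member's, the gap reads +4.0 kcal/mol and then +4.1 kcal/mol: a move of 0.1 kcal/mol.

Among 46 counted pairs that 46 reactions of the class form, barriers move by 4.7 kcal/mol in the median, gaps by 0.2 kcal/mol, each taken without its sign; in eight of ten pairs the gap moves by 0.6 kcal/mol at most; the order that is called in electronic energy, in 30 pairs, stands in free energy in 25, is turned round in none and is too close to call in 5; the count takes in this pair too.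

Where a further pair of the class comes in, take the gap in electronic energy as the estimate of the gap in free energy, usually to within 0.6 kcal/mol; against a gap's 0.2 kcal/mol, a barrier's own median move is 4.7 kcal/mol: twice as much or more; none of these numbers says how accurate the harmonic treatment is.

This pair's gap moves by 0.1 kcal/mol, within the allowance of 0.6 kcal/mol; the order of the two holds, with the 2-chlorophenyl member the lower in electronic energy as in free energy.

How often such an estimate holds was counted on some computed cases of the class; for further cases it may hold less often.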